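`CCC[C:2]#[N+:7][N-:3]C.FC(F)(F)[N:1]=[CH2:4]`

Five atoms make up the ring in which the bonds change: C2, N7 and N3 from one partner, C4 and N1 from the other. The reaction as drawn is `CCC[C:2]#[N+:7][N-:3]C.FC(F)(F)[N:1]=[CH2:4]>>CCC[C:2]1=[N:7][N:3](C)[CH2:4][N:1]1C(F)(F)F`. As drawn, from left to right, this step is a 1,3-dipolar cycloaddition of a nitrile imine to an imine.

One partner, `CCC[C:2]#[N+:7][N-:3]C`, has C2, N7 and N3 in a row. C2 carries a propyl group and is drawn with a triple bond to N7. N7 bears a formal positive charge, and N3 bears a formal negative charge and a methyl group. The other partner, `[CH2:4]=[N:1]C(F)(F)F`, has a double bond between N1 and the methylene end C4, and N1 carries the trifluoromethyl group. In the drawn product, `CCC[C:2]1=[N:7][N:3](C)[CH2:4][N:1]1C(F)(F)F`, C2 is bonded to N1 and N3 is bonded to C4, so a ring of five atoms closes.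

Two bonds form, C2-N1 and N3-C4. N1-C4 drops to a single bond. C2-N7, drawn triple on the left, is drawn double on the right, and both formal charges are gone. The ring of the drawn product runs through C2-N7, N7-N3, N3-C4, N1-C4 and C2-N1.

Numbers now join the structures. The setting, unless another is named: electronic energy, B3LYP-D3(BJ)/def2-SVP, the gas phase, with a barrier measured from the complex of the two partners. By bond order is meant the Wiberg bond order in the IAO basis, by charge the IAO charge. The path has a single stage.

Where along the stretch in which the bonds change does the transition state lie? The transition state comes at 23% of the stretch of the path in which the bonds change.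

How high does that transition state stand above the complex of the two partners? The calculation gives a barrier of 1.7 kcal/mol in electronic energy above the complex of the two partners at B3LYP-D3(BJ)/def2-SVP in the gas phase. Beside it stands a barrier of 2.3 kcal/mol in electronic energy above the complex of the two partners at ωB97M-V/def2-TZVP//B3LYP-D3(BJ)/def2-SVP in the gas phase.

How far have the two new bonds, C2-N1 and N3-C4, come at the transition state, counted as an average over the pair? At the transition state the two forming bonds stand, on average, at 18% of their change in bond order; under 40% counts as early and over 60% as late, so it is early; the per cent of the stretch measures something else, the place on the way.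

Beyond the transition state, what do the distances between C2 and N1 and between N3 and C4 come to once the energy stands under that of the complex? 52% of the way along the stretch of the path in which the bonds change, the electronic energy at B3LYP-D3(BJ)/def2-SVP in the gas phase lies 7.3 kcal/mol below the complex of the two partners; C2-N1 measures 2.08 Å (bond order 0.49), N3-C4 measures 1.78 Å (0.71).

What do the same atoms, C2 with N1 and N3 with C4, show toward the close of the stretch? 98% of the way along that stretch, the energy lies at -45.4 kcal/mol; C2-N1 measures 1.50 Å (bond order 0.95), N3-C4 measures 1.47 Å (0.97). The point at 98% of that stretch is not the path's end: its energy stands 10.5 kcal/mol above the minimum at the product end of the path. The step has a reaction energy that comes to -55.9 kcal/mol in electronic energy between the minima at the two ends of the path at B3LYP-D3(BJ)/def2-SVP in the gas phase.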